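How does this ketene become a ring, which bonds change on the way, and how high is the barrier?

Start with the groups that sit on the reacting atoms in the reaction as drawn: `CC/[C:4]([CH:7]=[CH2:8])=[CH:5]/[CH:6]=[C:2]=O>>CC[C:4]1=[CH:7][CH2:8][C:2](=O)[CH:6]=[CH:5]1`.

As drawn, from left to right, this step is a six-electron ring closure of a dienylketene to a cyclohexa-2,4-dienone.

C2 is the ketene carbon. It carries the oxygen by one double bond, and a second double bond joins it to C6. C6 bears one hydrogen and is joined by a single bond to C5, which bears one hydrogen as well. A double bond joins C5 to C4, and C4 bears no hydrogen. Its two groups are the ethyl group, which stays as it is through the reaction, and a vinyl group made of C7 and C8. C7 bears one hydrogen, and C8 is a methylene end with two hydrogens. As drawn, the vinyl group and C6 stand on the same side of the double bond C5-C4, and the ethyl group stands on the opposite side. Read along the chain, the six carbons run C2, C6, C5, C4, C7, C8, so C2 and C8 are the two ends of this run.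

One new bond forms, and it closes that run: C2-C8 joins the ketene carbon to the methylene end. No bond breaks, and no hydrogen moves. Three bonds lose a double bond as drawn: C2-C6 drops to a single bond, C5-C4 drops to a single bond, and C7-C8 drops to a single bond. Two bonds go the other way: C6-C5 rises to a double bond, and C4-C7 rises to a double bond.

The product holds a new six-membered ring, all of carbon. In it, C2 is the carbonyl carbon, C8 is a ring methylene, and C4 bears the ethyl group.

B3LYP-D3(BJ)/def2-SVP for energies, geometries and harmonic frequencies alike, an ideal gas at 298.15 K and 1 atm; in this class one molecule passes through the saddle point, and barriers count from the reactant at its lowest located minimum.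

Added here are the changes in zero-point energy and thermal enthalpy and the entropy term, which is minus the temperature times the change in entropy.

In electronic energy 10.6 kcal/mol, in free energy 11.3 kcal/mol: this reaction's correction comes to +0.7 kcal/mol.

One molecule keeps its translation and nearly all its rotation: the entropy term alone comes to +1.7 kcal/mol.

Over 66 counted reactions of the class: a median of +1.3 kcal/mol, +0.7 kcal/mol to +2.1 kcal/mol for four in five; here it lies at the lower end of that range.

A margin of 0.8 kcal/mol around the electronic barrier plus 1.3 kcal/mol took in at least four in five of these reactions: keep it for a further reaction.

10.6 kcal/mol plus 1.3 kcal/mol makes 11.9 kcal/mol; computed: 11.3 kcal/mol; the gap, 0.6 kcal/mol, lies inside the margin.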